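Notes to self on one substitution step, and on how a blind estimate of it compared with the calculation. What the forecaster could see: the two drawn reactants, the two drawn products, the list of bonds that change, and the level and medium that would be used. What stayed hidden from it: every energy, every length, every bond order and every charge.

The structures come before anything else. Partner A is `O=[C:6]([O-:5])C(F)(F)F`, which bears O5 and C6, and partner B is `C[CH:2](C)[F:3]`, which bears C2 and F3. Partner A is an anion, a carboxylate with a trifluoromethyl group on C6. Partner B is neutral, and its C2 carries two methyl groups, one hydrogen and F3. On the product side C2 is bonded to O5 in the ester `C[CH:2](C)[O:5][C:6](=O)C(F)(F)F`, and F3 has left as the free anion `[F-:3]`. Reading the drawings, O5-C2 forms and C2-F3 breaks, all in the same step.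

Now the forecaster's line of thought. It pictured a substitution at saturated carbon, where O5 would come in opposite to F3 while the fluorine departs. The forecaster judged fluoride to be a poor leaving group. It reasoned that the carbon-fluorine bond would have to stretch a good way before negative charge could settle on F3. The forecaster thought the nucleophile weak as well. In the forecaster's view the trifluoromethyl group should pull density out of the carboxylate, so O5 would offer little push toward bond making. It expected the two methyl groups on C2 to add to the cost of the five-coordinate arrangement. From these points the forecaster concluded that the barrier should be high. For the geometry it expected C2-F3 to be stretched past its resting length, and it expected O5-C2 to remain longer than a finished ester bond. For the look of the saddle point, the forecaster guessed a central transition state, with breaking and making expected to be roughly in balance.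

On to the calculated geometry, starting with the new bond. The optimised saddle point has an O5-C2 distance of 2.05 Å at the transition state, and the path ends with an O5-C2 distance of 1.49 Å at the product end of the path. On that length, the blind forecast of 1.90 Å for O5-C2 at the transition state came out 0.15 Å too short, which counts as a hit. The bond to fluorine starts from a C2-F3 distance of 1.43 Å at the reactant end of the path, and the saddle point shows a C2-F3 distance of 2.14 Å at the transition state. The forecast of 1.95 Å for C2-F3 came out 0.19 Å too short.

How far has each bond come by then? A convention is needed for that: the bond orders are of Wiberg's kind, in the IAO basis and the charges are IAO charges, at B3LYP-D3(BJ)/ma-def2-SVP (with p functions on hydrogen). In these terms the calculation finds a bond order of 0.32 for O5-C2 at the transition state and a bond order of 0.24 for C2-F3. Expressed as progress, O5-C2 has covered 39% of the way to its product bond order, while C2-F3 has covered 73% of the way to its product bond order. Breaking thus runs ahead of making, rather than being roughly in balance with it as the forecaster guessed. As a single figure, the two forming and breaking bonds have made 56% of their change in bond order on average. Regarding where the saddle point lies on the path: the blind forecast that the transition state would be central holds: the saddle point is central.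

The charges are worth keeping for later reference. Fluorine goes from F3 with a charge of -0.40 e at the reactant end of the path to F3 with a charge of -0.82 e at the transition state. The oxygen goes from O5 with a charge of -0.65 e at the reactant end of the path to O5 with a charge of -0.52 e at the transition state. Between the fragments, partner A has given up 0.26 e of charge at the transition state.

Energies come at the end of these notes, and they need their convention too: energies are given in electronic energy at ωB97M-V/def2-TZVP//B3LYP-D3(BJ)/ma-def2-SVP (with p functions on hydrogen) in a conductor-like polarizable continuum model of acetonitrile, unless something else is named, and a barrier is counted from the complex of the two partners; the geometries were optimised in that medium too. Between the two ends, the computed path has a reaction energy in electronic energy between the minima at the two ends of the path at ωB97M-V/def2-TZVP//B3LYP-D3(BJ)/ma-def2-SVP (with p functions on hydrogen) in a conductor-like polarizable continuum model of acetonitrile that comes to 19.1 kcal/mol. The climb to the saddle point comes out as a barrier of 38.5 kcal/mol in electronic energy above the complex of the two partners at ωB97M-V/def2-TZVP//B3LYP-D3(BJ)/ma-def2-SVP (with p functions on hydrogen) in a conductor-like polarizable continuum model of acetonitrile. Against this number, the blind forecast of 32.0 kcal/mol for the barrier in electronic energy above the complex of the two partners at ωB97M-V/def2-TZVP//B3LYP-D3(BJ)/ma-def2-SVP (with p functions on hydrogen) in a conductor-like polarizable continuum model of acetonitrile came out 6.5 kcal/mol too low.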